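Which bonds change in `C[C:2](=[O:1])[CH-:4][N+:9]#[C:3]c1ccccn1>>C[c:2]1[o:1][c:3](-c2ccccn2)[n:9][cH:4]1`, how high is the barrier of this step, and what is to be allowed for on a next step of its class?

The step drawn here, read from left to right, is a ring closure of a C-acyl nitrile ylide to an oxazole.

C3-O1 is the one bond that has to be made, and in the drawing no bond has to be broken outright. The other changes are changes of bond order. C2-O1 drops to a single bond. C4-C2 rises to a double bond. C3-N9, a triple bond in the reactant, is a double bond in the drawn product. In the reactant, C2 is a ketone carbon that bears a methyl group and is doubly bonded to O1. Its neighbour C4 is a carbon with one hydrogen and the formal negative charge, and it is bonded to N9, which has the formal positive charge. C3, at the other end of the triple bond from N9, bears a pyridine ring, attached through the ring carbon next to the pyridine nitrogen. The new bond closes a five-membered ring of O1, C2, C4, N9 and C3, the oxazole, which carries no formal charge. In it C3 bears the pyridine ring, C2 the methyl group and C4 its hydrogen.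

Gas phase, electronic energies, barriers from the reactant at its lowest located minimum; the geometries come from B3LYP-D3(BJ)/def2-SVP. 2.3 kcal/mol at M06-2X/def2-TZVP, 0.6 kcal/mol at ωB97M-V/def2-TZVP: this step's barrier moves by -1.7 kcal/mol between the two. That move has a median of -1.9 kcal/mol in its class (53 steps computed alike) and runs from -3.2 kcal/mol to -1.3 kcal/mol in eight of ten: this step lies inside that span. For a next step computed alike, put the ωB97M-V/def2-TZVP barrier at the M06-2X/def2-TZVP barrier plus the class's median, allowance 1.3 kcal/mol: in the class itself that held for eight of ten or more of the steps. With nothing added this step's barriers at M06-2X/def2-TZVP and at ωB97M-V/def2-TZVP lie 1.7 kcal/mol apart; the sum with the median is 0.4 kcal/mol, 0.2 kcal/mol the distance left: within the allowance. This step is itself among the 53 steps counted.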